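How high is the barrier of the step below, and how far does that number differ from level to level when the structures stay those of a single optimisation?

The structures as drawn are `C[N+:7](=[CH2:9])[N-:3]C(=O)C(F)(F)F.C=CC[CH:2]=[CH2:6]>>C=CC[C@H:2]1[N:3](C(=O)C(F)(F)F)[N:7](C)[CH2:9][CH2:6]1`. In the first molecule, N7 carries a methyl group, bears the formal positive charge and stands in a double bond to the methylene carbon C9. Its neighbour N3 bears the formal negative charge and an acyl group, a carbonyl group that ends in a trifluoromethyl group. In the second molecule, C2 carries an allyl group and is double-bonded to C6, a methylene end.

The step drawn here, read from left to right, is a 1,3-dipolar cycloaddition of an azomethine imine to an alkene.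

C9-C6 forms, and so does N3-C2. C9-N7 drops to a single bond, and C6-C2 drops to a single bond. The atoms C2, N3, N7, C9 and C6 make up a five-membered ring in the product. The methyl group stays on N7, the acyl group stays on N3, and the allyl group stays on C2 with its own alkene untouched.

The saddle point of this step, which has the endo shape, was optimised at B3LYP-D3(BJ)/def2-SVP, as were the minima on both sides. Every other level is a single point on those structures. What barrier does the geometry's own level give? What does each single point give for the same saddle point? And what does the reaction energy come to in each case?

Energies are given in electronic energy at B3LYP-D3(BJ)/def2-SVP in the gas phase and a barrier is counted from the separated molecules, unless something else is named. For the optimised saddle point, the calculation gives a 4.1 kcal/mol barrier at B3LYP-D3(BJ)/def2-SVP in the gas phase, in electronic energy, above the separated molecules. The first single point in the series yields a 12.3 kcal/mol barrier at B3LYP/6-31G(d)//B3LYP-D3(BJ)/def2-SVP in the gas phase, in electronic energy, above the separated molecules. The second brings a 9.1 kcal/mol barrier at B3LYP-D3(BJ)/def2-TZVP//B3LYP-D3(BJ)/def2-SVP in the gas phase, in electronic energy, above the separated molecules. With the third, the step has a 3.6 kcal/mol barrier at PBE0-D3(BJ)/def2-SVP//B3LYP-D3(BJ)/def2-SVP in the gas phase, in electronic energy, above the separated molecules. The fourth closes the series with an 11.4 kcal/mol barrier at ωB97X-D/def2-TZVP//B3LYP-D3(BJ)/def2-SVP in the gas phase, in electronic energy, above the separated molecules.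

Now the reaction energies, taken in the same sequence. The geometry's own level has a reaction energy of -48.4 kcal/mol at B3LYP-D3(BJ)/def2-SVP in the gas phase, in electronic energy, between the separate, relaxed molecules of the two sides. The first single point yields a reaction energy of -39.7 kcal/mol at B3LYP/6-31G(d)//B3LYP-D3(BJ)/def2-SVP in the gas phase, in electronic energy, between the separate, relaxed molecules of the two sides. The second brings a reaction energy of -39.2 kcal/mol at B3LYP-D3(BJ)/def2-TZVP//B3LYP-D3(BJ)/def2-SVP in the gas phase, in electronic energy, between the separate, relaxed molecules of the two sides. The third comes to a reaction energy of -57.3 kcal/mol at PBE0-D3(BJ)/def2-SVP//B3LYP-D3(BJ)/def2-SVP in the gas phase, in electronic energy, between the separate, relaxed molecules of the two sides. The fourth ends with a reaction energy of -48.4 kcal/mol at ωB97X-D/def2-TZVP//B3LYP-D3(BJ)/def2-SVP in the gas phase, in electronic energy, between the separate, relaxed molecules of the two sides.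

What remains is to set each barrier from a single point against the barrier of the geometry's own level, again in the same sequence. Starting with the first single point, set against B3LYP-D3(BJ)/def2-SVP, B3LYP/6-31G(d)//B3LYP-D3(BJ)/def2-SVP raises the barrier, counted from the separated molecules, by 8.2 kcal/mol; both barriers are in electronic energy in the gas phase. For the second, set against B3LYP-D3(BJ)/def2-SVP, B3LYP-D3(BJ)/def2-TZVP//B3LYP-D3(BJ)/def2-SVP raises the barrier, counted from the separated molecules, by 5.0 kcal/mol; both barriers are in electronic energy in the gas phase. Turning to the third, set against B3LYP-D3(BJ)/def2-SVP, PBE0-D3(BJ)/def2-SVP//B3LYP-D3(BJ)/def2-SVP moves the barrier, counted from the separated molecules, by 0.5 kcal/mol: the two values count as about the same; both barriers are in electronic energy in the gas phase. For the fourth and closing single point, set against B3LYP-D3(BJ)/def2-SVP, ωB97X-D/def2-TZVP//B3LYP-D3(BJ)/def2-SVP raises the barrier, counted from the separated molecules, by 7.3 kcal/mol; both barriers are in electronic energy in the gas phase.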